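Let us start at the board with what the forecaster had in front of it: the structures, the list of bonds that change, the level and the medium. It had no energy, no length and no charge from any calculation. The reaction as drawn is `C1N[C@H]1[CH2:5][OH:9]>>[H][H].C1N[C@H]1[CH:5]=[O:9]`.

We read it off together. C5 carries O9, H5 and a three-membered ring holding one nitrogen, and O9 carries H9. On the right stand a hydrogen molecule and the same ring, now with a carbonyl group at C5. So H9-H5 forms, C5-H5 breaks, O9-H9 breaks, and O9-C5 rises to a double bond. At the transition state the reacting atoms form a ring of four atoms, namely C5, H5, H9 and O9.

From here we follow the forecaster. The forecaster reasoned that a four-centre loss of hydrogen would be orbitally disfavoured. It reasoned that the two hydrogens would have to approach each other while both were pulled off their heavy atoms. It expected the three-membered ring to stay a spectator, with the nitrogen lone pair too remote to take part. The forecaster concluded that the barrier should sit in the range of unsubstituted primary alcohols losing molecular hydrogen. For the geometry, the forecaster reasoned that C5-H5 would lengthen more than O9-H9 since it took C5-H5 for the stronger and less polar bond, but it was mistaken about the strength: O9-H9 is the stronger of the two. The forecaster judged the step strongly endothermic and the forming bond still long at the saddle point, so it concluded that the transition state would be late.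

Now we turn to the calculation. What follows is electronic energy at ωB97M-V/def2-TZVP on geometries from B3LYP-D3(BJ)/def2-SVP in the gas phase wherever nothing else is named, with each barrier counted from the minimum at the reactant end of the path. The two ends of the path come up for a start, and the calculation sets a 22.8 kcal/mol reaction energy in electronic energy between the minima at the two ends of the path at ωB97M-V/def2-TZVP//B3LYP-D3(BJ)/def2-SVP in the gas phase. Then comes the climb itself, and it stands at a 90.9 kcal/mol barrier in electronic energy above the minimum at the reactant end of the path at ωB97M-V/def2-TZVP//B3LYP-D3(BJ)/def2-SVP in the gas phase. The blind forecast of 82.0 kcal/mol for the barrier in electronic energy above the minimum at the reactant end of the path at ωB97M-V/def2-TZVP//B3LYP-D3(BJ)/def2-SVP in the gas phase came out 8.9 kcal/mol too low.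

On to the saddle point, one bond at a time. The path takes the carbon end from a C5-H5 distance of 1.11 Å at the reactant end of the path to a C5-H5 distance of 1.50 Å at the transition state. The forecast of 1.45 Å for C5-H5 came out 0.05 Å too short, which counts as a hit. At the oxygen end we write down an O9-H9 distance of 0.97 Å at the reactant end of the path and then an O9-H9 distance of 1.37 Å at the transition state. The forecast of 1.25 Å for O9-H9 came out 0.12 Å too short. Between the two hydrogens the optimised structure has an H9-H5 distance of 1.02 Å, on the way to an H9-H5 distance of 0.76 Å at the product end of the path.

Lengths alone leave the electrons off the board, and we need one convention for them: by bond order is meant the Wiberg bond order in the IAO basis, by charge the IAO charge, at B3LYP-D3(BJ)/def2-SVP. The four atoms of the ring each get a line. We note 0.10 e on H5 at the reactant end of the path and -0.08 e on H5 at the transition state. Beside that goes -0.03 e on C5 at the reactant end of the path and 0.20 e on C5 at the transition state. The oxygen line has -0.52 e on O9 at the reactant end of the path and -0.62 e on O9 at the transition state. The last line has 0.33 e on H9 at the reactant end of the path and 0.36 e on H9 at the transition state.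

Now the bonds in the same terms. At the saddle point we find an H9-H5 bond order of 0.26, a C5-H5 bond order of 0.37 and an O9-H9 bond order of 0.19. The carbonyl bond in the making stands at an O9-C5 bond order of 1.17. Next we ask how far each has travelled. H9-H5 has covered 27% of the way to its product bond order. C5-H5 has covered 61% of the way to its product bond order. O9-H9 has covered 78% of the way to its product bond order. At the transition state, H9-H5 is less advanced than C5-H5, and at the transition state, H9-H5 is less advanced than O9-H9. For the whole ring we write a synchronicity of 0.74 at the transition state on the board. On average the three forming and breaking bonds stand at 55% of their change in bond order at the transition state. Along the path the bonds change in one stage.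

Where, then, does the saddle point stand on the path? The blind forecast that the transition state would be late does not hold: the saddle point is central.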